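What happens to this boron compound along its reaction path, and how high is the barrier on the way?

Let us begin with what sits on the reacting atoms in the drawing, `C[N+:7]([BH-:5](c1ccoc1)c1ccoc1)=[CH2:1]>>C[N:7]([B:5](c1ccoc1)c1ccoc1)[CH3:1]`. On the left, B5 carries two furan rings, the hydrogen H5 and the nitrogen N7, and it bears a formal negative charge. N7 bears a formal positive charge; it carries a methyl group and is joined by a double bond to C1, a methylene end. Each furan ring is tied to boron through a ring carbon that is not next to the ring oxygen. On the right, the former H5 stands on C1, which has become a second methyl group on N7, and neither B5 nor N7 carries a formal charge. B5 keeps both furan rings and stays joined to N7.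

Comparing the two sides, you can name the bonds that change as drawn: H5-C1 forms, B5-H5 breaks, and C1-N7 drops to a single bond. The atoms that take part are thus B5, N7, C1 and H5, and the furan rings and the methyl group already on N7 stay as drawn on both sides.

The step drawn here, read from left to right, is a hydride shift from boron to carbon in the Lewis adduct of a borane and an imine. The step starts from the Lewis adduct of the borane and the imine, and the B-N bond stays; the saddle point and the path are computed here for that adduct alone, in the gas phase.

Now we follow the path from the reactant end, and two conventions come in here. Unless something else is named, an energy here is an electronic energy at B3LYP-D3(BJ)/def2-SVP in the gas phase and a barrier is counted from the minimum at the reactant end of the path. Also, by bond order is meant the Wiberg bond order in the IAO basis, by charge the IAO charge. The path has a single stage.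

Look at the two bonds around H5, B5-H5 and H5-C1. In the calculation, at 2% of the stretch of the path in which the bonds change, the electronic energy at B3LYP-D3(BJ)/def2-SVP in the gas phase is 27.8 kcal/mol above the minimum at the reactant end of the path, with H5-C1 at 2.14 Å (bond order 0.04), B5-H5 at 1.24 Å (0.87).

How high is the barrier on this path? The calculation finds a barrier of 29.6 kcal/mol above the minimum at the reactant end of the path, in electronic energy at B3LYP-D3(BJ)/def2-SVP in the gas phase. Beside it stands a barrier of 28.8 kcal/mol above the minimum at the reactant end of the path, in electronic energy at ωB97M-V/def2-TZVP//B3LYP-D3(BJ)/def2-SVP in the gas phase.

Where does the transition state lie? The two forming and breaking bonds have made 17% of their change in bond order at the transition state, on average: by that measure (under 40% early, over 60% late) it is early; where it lies on the way, in per cent of the stretch, is another measure. 27% of the stretch of the path in which the bonds change lies before the transition state.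

Turn again to B5-H5 and H5-C1. Along the computed path, at 27% of the stretch of the path in which the bonds change, the electronic energy at B3LYP-D3(BJ)/def2-SVP in the gas phase is 29.6 kcal/mol above the minimum at the reactant end of the path, with H5-C1 at 1.88 Å (bond order 0.12), B5-H5 at 1.27 Å (0.74).

The path goes on beyond the point at 27% of that stretch: the energy there is still 63.6 kcal/mol above the minimum at the product end of the path. The full step has a -34.0 kcal/mol reaction energy between the minima at the two ends of the path, in electronic energy at B3LYP-D3(BJ)/def2-SVP in the gas phase.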